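`C[C:7]1=[C:4](Oc2ccccc2)[CH2:9]O[CH2:3]1>>C[c:7]1[c:4](Oc2ccccc2)[cH:9]o[cH:3]1.[H][H]`

`C[C:7]1=[C:4](c2ncco2)[CH2:9]O[CH2:3]1>>C[c:7]1[c:4](-c2ncco2)[cH:9]o[cH:3]1.[H][H]`

Taken from left to right as drawn, the one reaction is a loss of dihydrogen from a five-membered ring (a 1,4-elimination across the ring) and so is the other.

The single change between the two structures is the group on C4: the phenoxy member carries a phenoxy group there, bound through its oxygen atom, and the oxazol-2-yl member carries an oxazole ring, bound through the ring carbon that lies between the nitrogen and the oxygen of that ring. On the left-hand side of each reaction stands one molecule, a five-membered ring of four carbon atoms and one oxygen atom, with a double bond between C4 and C7 and with methylene carbons at C3 and C9, one on each side of the ring oxygen. On the right-hand side stand two molecules: a furan that bears the group on C4, and dihydrogen. In both reactions the new bond is H9-H3, and H9-C9 and C3-H3 are gone, so C3 and C9 each hold one hydrogen atom on the right-hand side. Within the ring, C4-C9 and C3-C7 gain double-bond character, and C4-C7 drops to a single bond. On each side the changed group sits on C4, an atom of two of these ring bonds; it stands next to C9, and C3 lies beyond C7.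

The four reaction energies are electronic energies, computed for the gas phase; lower means further towards the negative; at 1.0 kcal/mol or less apart, two reaction energies are too close to call; both reaction energies are defined alike: the difference between the separate, relaxed molecules of the two sides, with the left-hand side subtracted; structures are not part of the comparison: reactants and products are those optimised at B3LYP-D3(BJ)/def2-SVP for both levels.

At M06-2X/def2-TZVP the reaction energy of the phenoxy member is 16.3 kcal/mol and that of the oxazol-2-yl member 14.8 kcal/mol, so that the oxazol-2-yl member lies 1.5 kcal/mol lower.

The reaction energies at ωB97M-V/def2-TZVP are 17.0 kcal/mol (the phenoxy member) and 15.7 kcal/mol (the oxazol-2-yl member), so that the oxazol-2-yl member lies 1.3 kcal/mol lower.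

The difference, the oxazol-2-yl member's reaction energy less the phenoxy member's, is itself a reaction energy: that of a formal exchange, the oxazol-2-yl member's reaction run forwards and the phenoxy member's run backwards.

On going from M06-2X/def2-TZVP to ωB97M-V/def2-TZVP the reaction energy of the phenoxy member shifts by +0.7 kcal/mol, the one of the oxazol-2-yl member by +0.9 kcal/mol; the difference was -1.5 kcal/mol and becomes -1.3 kcal/mol: a change of 0.2 kcal/mol.

For 213 pairs from 178 reactions of the class, a pair's difference changes by a median of 0.1 kcal/mol, against 1.3 kcal/mol for a reaction energy alone, both as sizes; in eight pairs out of ten the change is 0.2 kcal/mol or less; a lower member is named at M06-2X/def2-TZVP in 90 pairs; at ωB97M-V/def2-TZVP that member stays lower in 87, gives way in none, and the call is too close in 3; that count includes this pair.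

Looking ahead to the next pair of this class, no correction is applied: the difference at M06-2X/def2-TZVP is taken over at ωB97M-V/def2-TZVP, and eight times out of ten that misses by 0.2 kcal/mol or less; the ranking is kept in 87 of 90 ranked pairs; for a single reaction energy the median shift is 1.3 kcal/mol, two times the difference's 0.1 kcal/mol or more; what is measured is the change of level, not the error of either level.

Held against that rule, this pair's difference changes by 0.2 kcal/mol, within the rule's 0.2 kcal/mol; the ranking is the same both times: the oxazol-2-yl member lies lower at M06-2X/def2-TZVP and at ωB97M-V/def2-TZVP.

How often such an estimate holds was counted on some computed cases of the class; for further cases it may hold less often.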